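Question: for the loss of ethene from `[H]/N=C(/C)CCN(C)O`, which bonds change, how far has each come at the saddle point, and how high is the barrier?

The labelled reaction is `[H]/N=[C:9](/C)[CH2:1][CH2:7][N:2](C)O>>[CH2:1]=[CH2:7].[H]/N=[C:9](\C)[N:2](C)O`. In the reactant, C9 is an imine carbon that bears a methyl group and the methylene C1. C1 is bonded to the methylene C7, and C7 to N2, which bears a methyl group and a hydroxyl group. Between reactant and products N2-C9 forms, while C1-C9 breaks and C7-N2 breaks. C1 and C7 leave as `C=C`, and C9 and N2 stay in `[H]/N=C(\C)N(C)O`. The reacting atoms form a ring of four atoms at the transition state.

The forecaster reasoned that a four-centre exchange of sigma bonds has poor orbital overlap, so the barrier should be high. It thought that the lone pair on N2 could attack C9 and that the imine pi system could take up this density, which should ease the climb somewhat. The forecaster judged the bond from C7 to N2 to be the weaker and more polar of the two breaking bonds. It reasoned that N2 would have to swing from C7 towards C9, which should stretch that bond strongly. The bond from C1 to C9 was thought to be the stronger one, and the forecaster expected it to stay partly intact while C9 takes up N2. By bond order it expected the bond to nitrogen to be the further along of the two.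

The energies are electronic energies at B3LYP-D3/TZVP in the gas phase, each side as the set optimised it, each molecule on its own: the energies and the saddle point come from the RGD1 data set, which assigned the saddle point to this reaction with a trained classifier and reports no path followed from it at a DFT level. Ours are the bond orders (Wiberg, IAO basis) and the IAO charges, at B3LYP-D3(BJ)/def2-SVP on the set's geometries.

The optimised saddle point has N2-C9 at 1.59 Å and C1-C9 at 2.24 Å and C7-N2 at 1.74 Å at the transition state. On the carbon-carbon distance, the forecast of 1.95 Å for C1-C9 came out 0.29 Å too short. The forecast of 2.30 Å for C7-N2 came out 0.56 Å too long.

How far has each bond come? In shares of the change in bond order, N2-C9 stands at 69% of its change in bond order, and C1-C9 stands at 69% of its change in bond order. For the third bond, C7-N2 stands at 38% of its change in bond order. Set side by side, the bond order of C7-N2 at the transition state, 0.62, is larger than that of C1-C9, 0.31. Now the two breaking bonds: the blind forecast that C7-N2 would be further along than C1-C9 at the transition state does not hold: at the transition state, C7-N2 is less advanced than C1-C9. The ethene unit shows C7-C1 with a bond order of 1.27 at the transition state. As for the position of the whole, the saddle point is central.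

Now the energies. The calculation finds a barrier above the reactant that comes to 72.2 kcal/mol. The blind forecast of 85.0 kcal/mol for the barrier came out 12.8 kcal/mol too high. The two sides compare through a reaction energy that comes to 17.5 kcal/mol. For the back reaction there is a 54.7 kcal/mol reverse barrier above the separate products.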